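`CO[CH:6]=[C:3]=O.CC[C:5](C)=[C:1]=O`

What happens to the barrier of this ketene cycloaddition when the methoxy group on C6 is exchanged for a chloro group?

Start with the drawings, before any energy. In `CO[CH:6]=[C:3]=O` the methoxy group sits on C6, and in `O=[C:3]=[CH:6]Cl` the chloro group sits on the same carbon. C6 is doubly bonded to C3, the central carbon of that ketene. Both reactions have `CC[C:5](C)=[C:1]=O` as their second ketene: it carries an ethyl and a methyl group on C5, and C5 is doubly bonded to C1. C6-C1 forms and C3-C5 forms, while C6-C3 drops to a single bond and C5-C1 drops to a single bond. The changed group stands directly on an atom that gains a bond.

From the structures alone, the forecaster reasoned that the chloro group would leave C3 strongly electrophilic and would tolerate the electron density gathering on C6. The forecaster expected the methoxy group to damp that electrophilicity and to lose conjugation as C6 bonds to C1. The forecaster concluded that the chloro member would have the lower barrier and guessed the size of the gap between the two.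

Unless something else is named, an energy here is an electronic energy at ωB97M-V/def2-TZVP on geometries from B3LYP-D3(BJ)/def2-SVP in the gas phase, and a barrier is counted from the separated molecules. On the order of the two members, the blind forecast that the chloro member would have the lower barrier does not hold: the barrier in electronic energy above the separated molecules at ωB97M-V/def2-TZVP//B3LYP-D3(BJ)/def2-SVP in the gas phase for the methoxy member, 17.6 kcal/mol, is lower than that for the chloro member, 23.8 kcal/mol. The blind forecast of 2.0 kcal/mol for the gap by which the chloro member would lie below the other, both barriers taken in electronic energy above the separated molecules at ωB97M-V/def2-TZVP//B3LYP-D3(BJ)/def2-SVP in the gas phase, came out 8.2 kcal/mol too large. Going from the methoxy member to the chloro member, the barrier in electronic energy above the separated molecules at ωB97M-V/def2-TZVP//B3LYP-D3(BJ)/def2-SVP in the gas phase of the chloro member lies 6.2 kcal/mol above that of the methoxy member.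

Now look inside each transition state. By bond order is meant the Wiberg bond order in the IAO basis, by charge the IAO charge, at B3LYP-D3(BJ)/def2-SVP. The changed group sits on C6. The bond to ask about next is C6-C1, along with its partner C3-C5. Here C6-C1 is further along than C3-C5 at the transition state of the methoxy member, and C6-C1 is further along than C3-C5 at the transition state of the chloro member. The two members are about the same in the share of its change in bond order that C6-C1 has made, the share of its change in bond order that C3-C5 has made, the charge on C3 and the charge on C5, all at the transition state. As for the place on the path, the transition state is early in both members.

Then turn to the atoms of the bond that carries the change. At C6 itself, the charge on C6 at the transition state of the methoxy member, -0.04 e, is more positive than that at the transition state of the chloro member, -0.26 e. Its bonding partner C1 comes next: the charge on C1 at the transition state of the methoxy member, 0.26 e, is more negative than that at the transition state of the chloro member, 0.29 e.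

At the end of the step stands the closed ring with its two carbonyl groups, and there the reaction energy in electronic energy between the separate, relaxed molecules of the two sides at ωB97M-V/def2-TZVP//B3LYP-D3(BJ)/def2-SVP in the gas phase for the methoxy member, -37.4 kcal/mol, is lower than that for the chloro member, -35.0 kcal/mol. The barriers also appear in a second form: the barrier in electronic energy above the separated molecules at B3LYP-D3(BJ)/def2-SVP in the gas phase for the chloro member, 17.9 kcal/mol, is higher than that for the methoxy member, 12.7 kcal/mol.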